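The heavy atoms of the bonds to be made and broken carry their labels in the reaction as drawn, `COC[C@H:3](C)[OH:8].C[CH:4]=[O:5]>>COC[C:3](C)=[O:8].C[CH2:4][OH:5]`. The step drawn here, read from left to right, is an uncatalysed transfer of two hydrogens from an alcohol to a carbonyl group. H3-C3 and O8-H8 break in the alcohol `COC[C@H:3](C)[OH:8]`, whose C3 is a stereocentre bearing H3, the hydroxyl oxygen O8, a methyl group and a methoxymethyl group. C3-O8 rises to a double bond, giving the ketone `COC[C:3](C)=[O:8]`, in which C3 carries no hydrogen and no stereocentre remains. Acetaldehyde, `C[CH:4]=[O:5]`, has the carbonyl carbon C4, bearing a methyl group and one hydrogen, and the carbonyl oxygen O5, which bears no hydrogen. H3-C4 and H8-O5 form, and C4-O5 drops to a single bond, giving ethanol, `CCO`. A solvent model enters by single points alone, on the geometries optimised in the gas phase; the zero of every barrier is the separated molecules; all barriers rest on electronic energies from B3LYP-D3(BJ)/def2-SVP. From the gas phase to a conductor-like polarizable continuum model of toluene this step's barrier goes from 19.7 kcal/mol to 20.6 kcal/mol: a change of +0.9 kcal/mol. In the class as counted, 249 steps, the shifts centre on a median of +1.4 kcal/mol, with eight of ten inside +1.0 kcal/mol to +1.7 kcal/mol; this step is one of the counted; it lies below that span. Should a further step of the class come up, the estimate of the barrier in the conductor-like model of toluene is the value in the gas phase plus 1.4 kcal/mol, the margin being 0.4 kcal/mol, the span's greatest distance from the median; the margin is on the shift alone, not on how true the continuum model is. Carried out on this step, the rule gives 19.7 kcal/mol plus 1.4 kcal/mol, that is 21.1 kcal/mol; the barrier computed in the conductor-like model of toluene is 20.6 kcal/mol; the gap, 0.5 kcal/mol, lies outside the margin; had nothing been added, 0.9 kcal/mol would lie between the two. This step's gas-phase barrier is better taken from ωB97M-V/def2-TZVP, which on the same geometries gives 28.6 kcal/mol.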